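`C[C@@H:1](c1ccc([N+](=O)[O-])cc1)[CH2:3][O:8][CH:7]=[O:4]>>C[C:1](c1ccc([N+](=O)[O-])cc1)=[CH2:3].[O:8]=[CH:7][OH:4]`

`CCO[C@H:1](C)[CH2:3][O:8][CH:7]=[O:4]>>CCO[C:1](C)=[CH2:3].[O:8]=[CH:7][OH:4]`

Read from left to right, both reactions drawn here are of one class: each is an ester pyrolysis (syn elimination of an acid from a carboxylic or carbonic ester).

The single change sits on C1: a 4-nitrophenyl group in the 4-nitrophenyl member, an ethoxy group in the ethoxy member. The rest of the reacting skeleton is shared. Both reactants are formate esters. C1 carries a methyl group, H1 and the varied group, and is bonded to the methylene carbon C3. C3 carries O8, O8 is bonded to the formyl carbon C7, and C7 is double-bonded to O4.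

Bond changes, same for both: H1-O4 forms, H1-C1 breaks, C3-O8 breaks. C1-C3 rises to a double bond, O8-C7 rises to a double bond, and C7-O4 drops to a single bond. So H1 ends up on O4. C1, C3, O8, C7, O4 and H1 are the reacting atoms, and at the transition state they form a ring of six atoms.

Position of the varied group: directly on C1, the atom that gives up H1. In the 4-nitrophenyl member a ring carbon is bonded to C1, and the nitro group sits on the ring carbon opposite that one. In the ethoxy member the ethoxy oxygen is bonded to C1, with the ethyl part beyond it.

Products: formic acid in both, built from O8, C7, O4 and H1, plus an alkene with a terminal methylene at C3 and the methyl and varied groups on C1. For the ethoxy member that alkene is an enol ether.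

Either member's barrier starts from the reactant at its lowest located minimum; the kind of energy and the medium stay the same throughout: electronic energy, in the gas phase; one set of geometries, from B3LYP-D3(BJ)/def2-SVP, serves both levels; gaps of 1.0 kcal/mol or less are left uncalled. At B3LYP-D3(BJ)/def2-SVP the barrier is 45.9 kcal/mol for the 4-nitrophenyl member and 54.3 kcal/mol for the ethoxy member; the gap is 8.4 kcal/mol, and the lower barrier is the 4-nitrophenyl member's. For the 4-nitrophenyl member the barrier at ωB97M-V/def2-TZVP is 51.0 kcal/mol, for the ethoxy member it is 59.4 kcal/mol: the two lie 8.4 kcal/mol apart, and the 4-nitrophenyl member has the lower barrier. The barriers move by +5.1 kcal/mol for the 4-nitrophenyl member and by +5.1 kcal/mol for the ethoxy member between B3LYP-D3(BJ)/def2-SVP and ωB97M-V/def2-TZVP: taken as the ethoxy member's barrier less the 4-nitrophenyl member's, the gap is +8.4 kcal/mol before the change and after, the same to the tenth. Over 202 counted pairs, made of 216 reactions of this class, barriers move by 5.0 kcal/mol in the median, gaps by 0.6 kcal/mol, each taken without its sign; in eight of ten pairs the gap moves by 1.2 kcal/mol at most; 144 of the pairs have a gap that is called at B3LYP-D3(BJ)/def2-SVP: at ωB97M-V/def2-TZVP the order is kept in 130 of these, turned round in none and too close to call in 14; this pair is among those counted. With a further pair of the class in view, the gap at ωB97M-V/def2-TZVP is estimated as the gap at B3LYP-D3(BJ)/def2-SVP, plus or minus 1.2 kcal/mol in eight cases of ten; a barrier by itself moves by 5.0 kcal/mol in the median, at least twice as far as a gap (0.6 kcal/mol); the 1.2 kcal/mol comes from the spread of the gaps' moves and says nothing of the error of either level. This pair's own move of the gap, 0.0 kcal/mol, lies within the 1.2 kcal/mol that covers eight cases of ten; the pair's order holds: the 4-nitrophenyl member has the lower barrier at B3LYP-D3(BJ)/def2-SVP and at ωB97M-V/def2-TZVP.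

How often such an estimate holds was counted on some computed cases of the class; for further cases it may hold less often.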